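Start with what is drawn: `C[C:4](=O)[O:5]/[C:9](C)=[C:3](/F)[C:6](C(F)(F)F)=[O:2]>>C[C:4](=O)[O:2]/[C:6](C(F)(F)F)=[C:3](/F)[C:9](C)=[O:5]`. Which groups stand at the reacting atoms? On the left, C4 is the carbonyl carbon of an acetyl group and is bonded to O5. O5 sits on C9, which carries a methyl group. C3 carries fluorine, and C6 carries the trifluoromethyl group and the carbonyl oxygen O2. The bond O2-C4 forms and O5-C4 breaks. C6-C3 rises to a double bond and C3-C9 drops to a single bond. C9-O5 rises to a double bond and O2-C6 drops to a single bond.

As drawn, from left to right, this step is a 1,5-shift of an acyl group between the two oxygens of an enol ester of a 1,3-dicarbonyl compound.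

What could one say from this alone? The forecaster pictured C4 bridging both oxygens on its way across. It thought that the methyl group and those two oxygens should support the positive charge building on C4. The forecaster reasoned that O2 should be a weak donor because it belongs to a trifluoromethyl ketone. For the two ends, the forecaster judged a free trifluoromethyl ketone in the reactant to be an unhappy arrangement. It expected the methyl ketone at C9 in the product to be the more comfortable carbonyl. The forecaster argued that push-pull conjugation in the reactant should offset part of that gain. It concluded that the product should lie below the reactant.

What must be fixed before any figure means anything? What follows is electronic energy at ωB97M-V/def2-TZVP on geometries from B3LYP-D3(BJ)/def2-SVP in the gas phase wherever nothing else is named, with each barrier counted from the reactant at its lowest located minimum. How high, then, is the climb? The calculation finds a barrier in electronic energy above the reactant at its lowest located minimum at ωB97M-V/def2-TZVP//B3LYP-D3(BJ)/def2-SVP in the gas phase that comes to 18.3 kcal/mol. The blind forecast of 30.0 kcal/mol for the barrier in electronic energy above the reactant at its lowest located minimum at ωB97M-V/def2-TZVP//B3LYP-D3(BJ)/def2-SVP in the gas phase lies 11.7 kcal/mol over the calculated value.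

Is that the only figure for this saddle point? The next question is what each further kind of energy makes of it. With zero-point energy there is a barrier in electronic energy with zero-point energy above the reactant at its lowest located minimum at ωB97M-V/def2-TZVP//B3LYP-D3(BJ)/def2-SVP in the gas phase that comes to 17.6 kcal/mol. For enthalpy the saddle point shows a barrier in enthalpy above the reactant at its lowest located minimum at ωB97M-V/def2-TZVP//B3LYP-D3(BJ)/def2-SVP in the gas phase that comes to 17.1 kcal/mol. Free energy brings a barrier in free energy (harmonic, 1 atm) above the reactant at its lowest located minimum at ωB97M-V/def2-TZVP//B3LYP-D3(BJ)/def2-SVP in the gas phase that comes to 18.4 kcal/mol. A separate treatment of the low modes brings a barrier in free energy (low modes after Grimme, 1 atm) above the reactant at its lowest located minimum at ωB97M-V/def2-TZVP//B3LYP-D3(BJ)/def2-SVP in the gas phase that comes to 18.2 kcal/mol.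

One choice remains open. The standard state of a free energy for a dissolved species is the fixed concentration at which that species is counted, in place of a fixed pressure. On that footing the calculation has a barrier in free energy (harmonic, 1 M) above the reactant at its lowest located minimum at ωB97M-V/def2-TZVP//B3LYP-D3(BJ)/def2-SVP in the gas phase that comes to 18.4 kcal/mol, and with the low modes treated apart a barrier in free energy (low modes after Grimme, 1 M) above the reactant at its lowest located minimum at ωB97M-V/def2-TZVP//B3LYP-D3(BJ)/def2-SVP in the gas phase that comes to 18.2 kcal/mol.

Where does the step lead? The step ends with a -0.2 kcal/mol reaction energy in electronic energy between the minima at the two ends of the path at ωB97M-V/def2-TZVP//B3LYP-D3(BJ)/def2-SVP in the gas phase. The geometry level has a 0.2 kcal/mol reaction energy in electronic energy between the minima at the two ends of the path at B3LYP-D3(BJ)/def2-SVP in the gas phase. Beside these stands a -0.2 kcal/mol reaction energy in electronic energy between the separate, relaxed molecules of the two sides at ωB97M-V/def2-TZVP//B3LYP-D3(BJ)/def2-SVP in the gas phase. The blind forecast of -4.0 kcal/mol for the reaction energy in electronic energy between the separate, relaxed molecules of the two sides at ωB97M-V/def2-TZVP//B3LYP-D3(BJ)/def2-SVP in the gas phase lies 3.8 kcal/mol under the calculated value.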